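`Fc1c[cH:5][cH:9][cH:1][c:11]1[O:10][CH2:4][CH:3]=[CH2:2]`

Notes on C1-C2, the bond to make, and O10-C4, the bond to break: `Fc1c[cH:5][cH:9][cH:1][c:11]1[O:10][CH2:4][CH:3]=[CH2:2]>>FC1=C[CH:5]=[CH:9][C@H:1]([CH2:2][CH:3]=[CH2:4])[C:11]1=[O:10]`. The step drawn here, read from left to right, is a Claisen-type [3,3]-sigmatropic rearrangement of an allyl vinyl or allyl aryl ether, sulfide or amine.

The reactant is a fluorinated benzene ring with an allyl ether on it. Oxygen O10 joins ring carbon C11 to the methylene carbon C4 of the allyl chain. C4 carries C3, and C3 is double-bonded to the terminal methylene carbon C2. C11 has two ring neighbours: one bears the fluorine, and the other is C1, which carries a hydrogen. C1 is the reacting ring carbon. C1-C2 forms and O10-C4 breaks. In the chain, C3-C2 drops to a single bond and C4-C3 rises to a double bond. C11-O10 rises to a double bond. In the ring, C1-C11 and C1-C9 each drop to a single bond, and C9-C5 rises to a double bond. At the saddle point, C1, C2, C3, C4, O10 and C11 form a six-membered ring in the chair form, with C5 and C9 outside it. The product is a cyclohexadienone: C11 is now a ketone carbon, and C1 is a saturated ring carbon bearing its hydrogen and the allyl chain, attached through C2 and ending in a terminal methylene at C4.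

In this class one molecule passes through the saddle point; its barriers here are measured from the reactant at its lowest located minimum, at B3LYP-D3(BJ)/def2-SVP, gas phase, on that level's own geometries and harmonic frequencies. Zero-point energy is what a molecule's vibrations keep at absolute zero; a barrier takes in its change from starting point to saddle point. This step has an electronic barrier of 32.8 kcal/mol; with zero-point energy it stands at 31.4 kcal/mol: a correction of -1.4 kcal/mol. Over 2,211 counted steps of the class: a median correction of -1.4 kcal/mol, -1.8 kcal/mol to -0.9 kcal/mol for four in five; this step's correction lies inside that range. An estimate for a further step of the class: its electronic barrier with 1.4 kcal/mol taken off, give or take 0.5 kcal/mol; at least four counted steps in five bear that out. On this step the rule predicts 31.4 kcal/mol, the calculation finds 31.4 kcal/mol, 0.0 kcal/mol away, inside the margin.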